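`[CH2:2]=[O+:5][O-:1].C1CC1[CH:8]=[CH2:4]>>C1CC1[C@H:8]1[O:1][O:5][CH2:2][CH2:4]1`

`[CH2:2]=[O+:5][O-:1].CC(=O)O[CH:8]=[CH2:4]>>CC(=O)O[C@@H:8]1[O:1][O:5][CH2:2][CH2:4]1`

Taken from left to right as drawn, the one reaction is a 1,3-dipolar cycloaddition of a carbonyl oxide to an alkene and so is the other.

Single change between the two: the group on C8, cyclopropyl in the cyclopropyl member, acetoxy in the acetoxy member. Left-hand side of each: a carbonyl oxide, with C2 double-bonded to O5, O5 positive and single-bonded to O1, O1 negative, beside an alkene, with C8 double-bonded to the methylene end C4. Right-hand side of each: one neutral molecule, a ring running C8, O1, O5, C2, C4. New on the right in both: C2-C4 forms and O1-C8 forms. C2-O5 drops to a single bond, C4-C8 drops to a single bond, and the charges on O5 and O1 are gone. No pair of bonded atoms comes apart. The group sits directly on C8, an atom whose bonds change: on an alkene carbon at left, on a ring carbon bonded to O1 and C4 at right. Cyclopropyl attaches through one of its ring carbons, acetoxy through its ester oxygen, with the carbonyl further off.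

Only the medium changes; the reaction energies stay electronic and at B3LYP-D3(BJ)/def2-SVP; lower means further towards the negative; at 1.0 kcal/mol or less apart, two reaction energies are too close to call; right-hand side less left-hand side, taken between the separate, relaxed molecules of the two sides: that is either member's reaction energy; structures are not part of the comparison: reactants and products are the gas-phase ones in both media. The reaction energies in the gas phase are -69.2 kcal/mol (the cyclopropyl member) and -72.4 kcal/mol (the acetoxy member): a difference of 3.2 kcal/mol, and the acetoxy member lies lower. In a conductor-like polarizable continuum model of acetonitrile the cyclopropyl member shows a reaction energy of -64.1 kcal/mol, the acetoxy member one of -68.6 kcal/mol; the difference comes to 4.5 kcal/mol, and the lower value belongs to the acetoxy member. On paper, the acetoxy member's reaction forwards and the cyclopropyl member's backwards add up to an exchange, whose energy is the acetoxy member's reaction energy less the cyclopropyl member's. From the gas phase to the conductor-like model of acetonitrile, +5.1 kcal/mol is the shift of the cyclopropyl member's reaction energy and +3.8 kcal/mol that of the acetoxy member's; the difference between the two changes by 1.3 kcal/mol, from -3.2 kcal/mol to -4.5 kcal/mol. From 175 reactions of this class 196 pairs were formed and counted: 0.6 kcal/mol is the median size of a difference's change, 4.6 kcal/mol that of a reaction energy's shift; in eight pairs out of ten the change is 1.1 kcal/mol or less; for the 136 pairs that can be ranked in the gas phase, the ranking in the conductor-like model of acetonitrile is the same in 127, reversed in none and too close to call in 9; this pair is part of that count. Given a further pair from this class, estimate the difference in the conductor-like model of acetonitrile by the one in the gas phase; eight times out of ten the two lie within 1.1 kcal/mol; the lower member stays the lower in 127 of 136 pairs that can be ranked; one reaction energy alone shifts by 4.6 kcal/mol in the median, at least double the 0.6 kcal/mol of a difference; the accuracy of the continuum model is not what these counts test. This pair's own difference changes by 1.3 kcal/mol between the two settings, outside the rule's 1.1 kcal/mol; in the gas phase as in the conductor-like model of acetonitrile, the lower reaction energy belongs to the acetoxy member.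

How often such an estimate holds was counted on some computed cases of the class; for further cases it may hold less often.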